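Which groups sit on or next to the reacting atoms in `[CH:1]#[N+:3][NH-:4].COC(OC)[CH:7]=[CH2:5]>>COC(OC)[C@H:7]1[CH:1]=[N:3][NH:4][CH2:5]1`? As drawn, from left to right, this step is a 1,3-dipolar cycloaddition of a nitrile imine to an alkene.

What does the nitrile imine `[CH:1]#[N+:3][NH-:4]` carry at its ends? Its chain has three atoms, C1, N3 and N4. C1 bears one hydrogen and is joined to N3 by a triple bond. N3 carries the formal positive charge and is joined to N4 by a single bond. N4 bears one hydrogen and the formal negative charge. Each end of the chain therefore carries a hydrogen as its one substituent.

What does the alkene `[CH2:5]=[CH:7]C(OC)OC` carry? Its double bond joins C5 to C7. C5 is a methylene end, with two hydrogens. C7 bears one hydrogen and one carbon substituent. That neighbouring carbon holds a hydrogen and two methoxy groups, and the drawn reaction leaves it and its oxygen atoms unchanged.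

Which atoms are joined as drawn? Two bonds form. C1-C7 links the carbon end of the chain to the substituted alkene carbon, and N4-C5 links the nitrogen end to the methylene end. C1-N3 drops to a double bond, and C7-C5 drops to a single bond.

What is new in the product `COC(OC)[C@H:7]1[CH:1]=[N:3][NH:4][CH2:5]1`? It has a five-membered ring made of C1, N3, N4, C5 and C7, and it carries no formal charges. C1 keeps its hydrogen within a ring carbon-nitrogen double bond, N4 keeps its hydrogen, and C7 is now a stereocentre bearing the carbon with the two methoxy groups.

Both barriers are electronic energies in the gas phase, counted from the separated molecules, on geometries from B3LYP-D3(BJ)/def2-SVP. +3.2 kcal/mol: by so much this step's barrier moves from B3LYP-D3(BJ)/def2-SVP, 3.8 kcal/mol, to ωB97M-V/def2-TZVP, 7.0 kcal/mol. The 173 steps of its class computed alike show +3.7 kcal/mol in the median for that change, eight of ten between +3.0 kcal/mol and +5.3 kcal/mol: this step lies inside that span. Add the class's median to a barrier at B3LYP-D3(BJ)/def2-SVP: in eight of ten or more of these steps the sum lay within 1.6 kcal/mol of the barrier at ωB97M-V/def2-TZVP; on a next step of the class allow for as much. This step's own sum, 7.5 kcal/mol, misses its barrier at ωB97M-V/def2-TZVP by 0.5 kcal/mol: within the allowance; without the median added the miss is 3.2 kcal/mol; this step is one of the 173 steps counted.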